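Notes to self on the ring-opening of `O=[S@@:2]1[CH2:4][CH:3]=[CH:8][CH2:6][O:9]1`. Start with what the drawing shows. S2 sits in a six-membered ring and carries one oxygen outside the ring, drawn as a double bond. Inside the ring S2 is bonded to the methylene carbon C4 on one side and to O9 on the other. O9 is bonded to the second methylene carbon, C6. Between the two methylene groups lies the ring's only carbon-carbon double bond, C3-C8. No other substituents anywhere: every carbon carries hydrogens only.

The products are `O=[S:2]=[O:9]` and `[CH2:4]=[CH:3][CH:8]=[CH2:6]`. To get there, C4-S2 breaks and C6-O9 breaks. What remains of the carbon chain is redrawn: C4-C3 rises to a double bond, C8-C6 rises to a double bond, and C3-C8 drops to a single bond. On the sulfur side, O9-S2 rises to a double bond. The whole change is written as `O=[S@@:2]1[CH2:4][CH:3]=[CH:8][CH2:6][O:9]1>>O=[S:2]=[O:9].[CH2:4]=[CH:3][CH:8]=[CH2:6]`. At the saddle point the reacting atoms form a ring of six atoms, and its shape is labelled exo.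

All stationary points, the saddle point and the minima on both sides, were optimised at B3LYP-D3(BJ)/def2-SVP in the gas phase; the other levels are single points on those geometries.

Questions to keep open while reading on. How high is the barrier for giving up two ring bonds in the same step? What does the separation into two molecules cost? How does each number differ from one level to another?

Convention for these notes: what follows is electronic energy at B3LYP-D3(BJ)/def2-SVP in the gas phase wherever nothing else is named, with each barrier counted from the reactant at its lowest located minimum. At the geometry's own level the calculation finds a 21.2 kcal/mol barrier in electronic energy above the reactant at its lowest located minimum at B3LYP-D3(BJ)/def2-SVP in the gas phase. The two sides are linked by a reaction energy in electronic energy between the separate, relaxed molecules of the two sides at B3LYP-D3(BJ)/def2-SVP in the gas phase that comes to 14.4 kcal/mol.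

Next level, same functional name without the dispersion term and with another basis set. Here the step has a 20.7 kcal/mol barrier in electronic energy above the reactant at its lowest located minimum at B3LYP/6-31G(d)//B3LYP-D3(BJ)/def2-SVP in the gas phase. As for the shift, going from B3LYP-D3(BJ)/def2-SVP to B3LYP/6-31G(d)//B3LYP-D3(BJ)/def2-SVP, in electronic energy in the gas phase, moves the barrier, counted from the reactant at its lowest located minimum, by 0.5 kcal/mol, which counts as about the same. For the two sides this single point yields a reaction energy in electronic energy between the separate, relaxed molecules of the two sides at B3LYP/6-31G(d)//B3LYP-D3(BJ)/def2-SVP in the gas phase that comes to 7.2 kcal/mol.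

Then the remaining level. The single points there come out with a 29.4 kcal/mol barrier in electronic energy above the reactant at its lowest located minimum at M06-2X/6-311+G(d,p)//B3LYP-D3(BJ)/def2-SVP in the gas phase, and with a reaction energy in electronic energy between the separate, relaxed molecules of the two sides at M06-2X/6-311+G(d,p)//B3LYP-D3(BJ)/def2-SVP in the gas phase that comes to 18.0 kcal/mol. Against the geometry's own level, going from B3LYP-D3(BJ)/def2-SVP to M06-2X/6-311+G(d,p)//B3LYP-D3(BJ)/def2-SVP, in electronic energy in the gas phase, raises the barrier, counted from the reactant at its lowest located minimum, by 8.2 kcal/mol. Outside that comparison, ωB97M-V/def2-TZVP, which benchmarks usually find more accurate, gives this step a barrier of 27.0 kcal/mol and a reaction energy of +8.8 kcal/mol on the same geometries.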